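Which bonds have to change in `C1COC([C@H:4]2[CH:1]=[CH:8][S:3]2)O1>>C1COC(/[CH:4]=[CH:1]/[CH:8]=[S:3])O1`? S3-C4 breaks, and it is the one bond that goes. S3-C8 rises to a double bond. C1-C4 rises to a double bond. C8-C1 drops to a single bond. You can read all of that off the drawing: the reactant `C1=C[C@H](C2OCCO2)S1` carries a four-membered ring holding the sulfur, the product `S=C/C=C/C1OCCO1` carries an open chain ending in a carbon-sulfur double bond, and the five-membered ring with its two oxygens appears on both sides.

The step drawn here, read from left to right, is a four-electron ring opening of a 2H-thiete.

So what is open? How high is the barrier of this opening? And when somebody says "the barrier", which number do they mean, given that one saddle point can be quoted in several correct ways? Let us fix a convention and then walk away from it one change at a time. Here the level is ωB97M-V/def2-TZVP//B3LYP-D3(BJ)/def2-SVP in the gas phase, energies are told in electronic energy and a barrier is measured from the reactant at its lowest located minimum, save where something else is named. The climb to the saddle point comes out as a 28.7 kcal/mol barrier above the reactant at its lowest located minimum, in electronic energy at ωB97M-V/def2-TZVP//B3LYP-D3(BJ)/def2-SVP in the gas phase.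

Now change the kind of energy. What happens when you bring in the zero-point energy? You arrive at a 27.5 kcal/mol barrier above the reactant at its lowest located minimum, in electronic energy with zero-point energy at ωB97M-V/def2-TZVP//B3LYP-D3(BJ)/def2-SVP in the gas phase. Pass on to enthalpy, and the calculation has a 27.5 kcal/mol barrier above the reactant at its lowest located minimum, in enthalpy at ωB97M-V/def2-TZVP//B3LYP-D3(BJ)/def2-SVP in the gas phase. And the free energy? Here you meet a 27.2 kcal/mol barrier above the reactant at its lowest located minimum, in free energy (harmonic, 1 atm) at ωB97M-V/def2-TZVP//B3LYP-D3(BJ)/def2-SVP in the gas phase. For comparison, at B3LYP-D3(BJ)/def2-SVP in the gas phase, free energy (harmonic, 1 atm) in place of electronic energy lowers the barrier, counted from the reactant at its lowest located minimum, by 1.5 kcal/mol. What about the low modes? Treating them after Grimme brings a 27.4 kcal/mol barrier above the reactant at its lowest located minimum, in free energy (low modes after Grimme, 1 atm) at ωB97M-V/def2-TZVP//B3LYP-D3(BJ)/def2-SVP in the gas phase.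

The standard state is the fixed reference concentration of each dissolved species to which a free energy is referred. Switch to that reference, and the harmonic treatment stands at a 27.2 kcal/mol barrier above the reactant at its lowest located minimum, in free energy (harmonic, 1 M) at ωB97M-V/def2-TZVP//B3LYP-D3(BJ)/def2-SVP in the gas phase. The treatment of the low modes after Grimme now shows a 27.4 kcal/mol barrier above the reactant at its lowest located minimum, in free energy (low modes after Grimme, 1 M) at ωB97M-V/def2-TZVP//B3LYP-D3(BJ)/def2-SVP in the gas phase.

Now keep the structures and change the level of theory. One set of structures, the saddle point and the minima on both sides as optimised at B3LYP-D3(BJ)/def2-SVP, gives a barrier in electronic energy above the reactant at its lowest located minimum in the gas phase of 22.8 kcal/mol at B3LYP-D3(BJ)/def2-SVP, 22.8 kcal/mol at B3LYP-D3(BJ)/def2-TZVP, 28.8 kcal/mol at M06-2X/def2-TZVP and 28.7 kcal/mol at ωB97M-V/def2-TZVP. How far does each move from the geometry's own level? Take them one by one. Set against B3LYP-D3(BJ)/def2-SVP, B3LYP-D3(BJ)/def2-TZVP//B3LYP-D3(BJ)/def2-SVP moves the barrier, counted from the reactant at its lowest located minimum, by 0.0 kcal/mol: the two values count as about the same; both barriers are in electronic energy in the gas phase. Next, set against B3LYP-D3(BJ)/def2-SVP, M06-2X/def2-TZVP//B3LYP-D3(BJ)/def2-SVP raises the barrier, counted from the reactant at its lowest located minimum, by 6.0 kcal/mol; both barriers are in electronic energy in the gas phase.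

Where does the step lead, once the ring is open? The step has a reaction energy of -6.3 kcal/mol between the minima at the two ends of the path, in electronic energy at B3LYP-D3(BJ)/def2-SVP in the gas phase. It also has a reaction energy of -0.3 kcal/mol between the minima at the two ends of the path, in electronic energy at ωB97M-V/def2-TZVP//B3LYP-D3(BJ)/def2-SVP in the gas phase.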